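We begin with the ring of atoms in which the bonds change, and for that we put the whole reaction on the board: `c1csc(/[CH:8]=[CH:9]/[CH:6]=[CH2:1])c1.COC(=O)[CH:5]=[CH2:2]>>COC(=O)[C@H:5]1[CH2:1][CH:6]=[CH:9][C@H:8](c2cccs2)[CH2:2]1`. At the saddle point the reacting atoms form a ring of six atoms; going round it we meet C1, C6, C9, C8, C2 and C5. The step drawn here, read from left to right, is a Diels-Alder reaction. Let us read the drawing slowly. C8 carries the thiophene ring, and C5 carries the methoxycarbonyl group. Two bonds form, C1-C5 and C8-C2. In the six-membered ring of the drawn product, C6-C9 rises to a double bond. C1-C6 and C9-C8 each drop to a single bond, and so does C5-C2. The saddle point we look at is the exo one, with the carbonyl group s-cis.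

The saddle point and the minima on both sides are optimised at B3LYP-D3(BJ)/def2-SVP, and every other level we discuss today is a single point on those geometries. So we have two questions for the board. How high is this barrier, and how far does its number differ from level to level? And what becomes of the reaction energy?

We need a convention for the energies: unless something else is named, barriers are counted from the separated molecules and given in electronic energy, in the gas phase, at B3LYP-D3(BJ)/def2-SVP. At the level of the geometries, the calculation gives an 11.9 kcal/mol barrier in electronic energy above the separated molecules at B3LYP-D3(BJ)/def2-SVP in the gas phase. For the two ends of the step we write down a reaction energy that comes to -39.6 kcal/mol in electronic energy between the separate, relaxed molecules of the two sides at B3LYP-D3(BJ)/def2-SVP in the gas phase.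

Now we take the dispersion term away and keep the basis set, which leaves B3LYP/def2-SVP. The single points give a 22.6 kcal/mol barrier in electronic energy above the separated molecules at B3LYP/def2-SVP//B3LYP-D3(BJ)/def2-SVP in the gas phase. Beside it we note a reaction energy that comes to -29.5 kcal/mol in electronic energy between the separate, relaxed molecules of the two sides at B3LYP/def2-SVP//B3LYP-D3(BJ)/def2-SVP in the gas phase. At B3LYP-D3(BJ)/def2-SVP, in electronic energy, the D3(BJ) dispersion term lowers the barrier, counted from the separated molecules, by 10.7 kcal/mol.

We put the dispersion term back and exchange the basis set, and we arrive at B3LYP-D3(BJ)/6-31G(d). There we find an 11.5 kcal/mol barrier in electronic energy above the separated molecules at B3LYP-D3(BJ)/6-31G(d)//B3LYP-D3(BJ)/def2-SVP in the gas phase. The two ends of the step give a reaction energy that comes to -39.1 kcal/mol in electronic energy between the separate, relaxed molecules of the two sides at B3LYP-D3(BJ)/6-31G(d)//B3LYP-D3(BJ)/def2-SVP in the gas phase. We hold that barrier beside our starting level: in electronic energy in the gas phase, the change from B3LYP-D3(BJ)/def2-SVP to B3LYP-D3(BJ)/6-31G(d)//B3LYP-D3(BJ)/def2-SVP moves the barrier, counted from the separated molecules, by 0.4 kcal/mol: the two values count as about the same.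

On to M06-2X/6-31G(d), which uses the basis set we have just met. Its single points yield a 13.5 kcal/mol barrier in electronic energy above the separated molecules at M06-2X/6-31G(d)//B3LYP-D3(BJ)/def2-SVP in the gas phase. With that we write a reaction energy that comes to -45.8 kcal/mol in electronic energy between the separate, relaxed molecules of the two sides at M06-2X/6-31G(d)//B3LYP-D3(BJ)/def2-SVP in the gas phase. Again we look back at our starting level: in electronic energy in the gas phase, the change from B3LYP-D3(BJ)/def2-SVP to M06-2X/6-31G(d)//B3LYP-D3(BJ)/def2-SVP raises the barrier, counted from the separated molecules, by 1.6 kcal/mol.

We stay with this name and take the next basis set, M06-2X/6-311+G(d,p). The board now gets a 14.9 kcal/mol barrier in electronic energy above the separated molecules at M06-2X/6-311+G(d,p)//B3LYP-D3(BJ)/def2-SVP in the gas phase. Under it goes a reaction energy that comes to -42.2 kcal/mol in electronic energy between the separate, relaxed molecules of the two sides at M06-2X/6-311+G(d,p)//B3LYP-D3(BJ)/def2-SVP in the gas phase. For this pair of columns, in electronic energy in the gas phase, the change from B3LYP-D3(BJ)/def2-SVP to M06-2X/6-311+G(d,p)//B3LYP-D3(BJ)/def2-SVP raises the barrier, counted from the separated molecules, by 3.0 kcal/mol.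

One level remains, ωB97M-V/def2-TZVP. The calculation there arrives at a 17.3 kcal/mol barrier in electronic energy above the separated molecules at ωB97M-V/def2-TZVP//B3LYP-D3(BJ)/def2-SVP in the gas phase. The last entry for the two ends is a reaction energy that comes to -42.9 kcal/mol in electronic energy between the separate, relaxed molecules of the two sides at ωB97M-V/def2-TZVP//B3LYP-D3(BJ)/def2-SVP in the gas phase. Our final line on the board is this: in electronic energy in the gas phase, the change from B3LYP-D3(BJ)/def2-SVP to ωB97M-V/def2-TZVP//B3LYP-D3(BJ)/def2-SVP raises the barrier, counted from the separated molecules, by 5.4 kcal/mol.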